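`COc1cccc(/[CH:6]=[CH:5]\[CH2:9][O:3][C:1]#[N:4])c1>>COc1cccc([C@@H:6]([CH:5]=[CH2:9])[N:4]=[C:1]=[O:3])c1`

`C1CCC(/[CH:6]=[CH:5]\[CH2:9][O:3][C:1]#[N:4])C1>>C1CCC([C@@H:6]([N:4]=[C:1]=[O:3])[CH:5]=[CH2:9])C1`

One class holds both reactions shown: taken from left to right as drawn, either one is a [3,3]-sigmatropic rearrangement of an allylic cyanate or thiocyanate to an isocyanate or isothiocyanate.

Both the 3-methoxyphenyl member and the cyclopentyl member have the same chain of reacting atoms. On the left-hand side each is a cyanate: C6 is double-bonded to C5, C5 is joined to the methylene carbon C9, C9 to O3, O3 to C1, and C1 is triple-bonded to N4. On the right-hand side each is an isocyanate, with C5 and C9 forming a terminal vinyl group on C6. The new bond is N4-C6, which the left-hand side lacks. O3-C9 is lost. C5-C6 drops to a single bond, while C9-C5 rises to a double bond and C1-O3 rises to a double bond. N4-C1 is triple on the left-hand side and double on the right-hand side. The one group that is changed stands on C6 on both sides, directly on an atom whose bonds change. In the 3-methoxyphenyl member it is a benzene ring bonded to C6 through one ring carbon, with the methoxy group further off, meta to that carbon. In the cyclopentyl member it is a saturated ring of five carbons, bonded to C6 through one ring carbon.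

Two reaction energies within 1.0 kcal/mol of each other are too close to call; otherwise the more negative one is named as the lower; either member's reaction energy is a difference between the reactant and the product, each at its lowest located minimum: right-hand side less left-hand side; at neither level is a structure relaxed again: reactants and products stand as optimised at B3LYP-D3(BJ)/def2-SVP; the reaction energies compared are electronic ones, for the gas phase.

At B3LYP/def2-SVP the 3-methoxyphenyl member shows a reaction energy of -26.0 kcal/mol, the cyclopentyl member one of -28.3 kcal/mol: a difference of 2.3 kcal/mol, and the cyclopentyl member lies lower.

At B3LYP-D3(BJ)/def2-SVP, -26.1 kcal/mol is computed as the reaction energy of the 3-methoxyphenyl member, -30.2 kcal/mol as that of the cyclopentyl member; the cyclopentyl member's reaction energy is the lower of the two, by 4.1 kcal/mol.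

On paper, the cyclopentyl member's reaction forwards and the 3-methoxyphenyl member's backwards add up to an exchange, whose energy is the cyclopentyl member's reaction energy less the 3-methoxyphenyl member's.

On going from B3LYP/def2-SVP to B3LYP-D3(BJ)/def2-SVP the reaction energy of the 3-methoxyphenyl member shifts by -0.1 kcal/mol, the one of the cyclopentyl member by -1.9 kcal/mol; that takes the difference from -2.3 kcal/mol to -4.1 kcal/mol: a change of 1.8 kcal/mol.

From 148 reactions of this class 206 pairs were formed and counted: the median shift of a reaction energy is 1.0 kcal/mol in size, the median change of a difference 0.7 kcal/mol; eight in ten differences change by 1.4 kcal/mol or less; ranking is possible at B3LYP/def2-SVP for 144 pairs: at B3LYP-D3(BJ)/def2-SVP the ranking comes out the same in 125, opposite in none, too close to call in 19; that count includes this pair.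

For a pair of the class that was not counted, no correction is applied: the difference at B3LYP/def2-SVP is taken over at B3LYP-D3(BJ)/def2-SVP, and eight times out of ten that misses by 1.4 kcal/mol or less; the ranking is kept in 125 of 144 ranked pairs; for a single reaction energy the median shift is 1.0 kcal/mol, above the difference's 0.7 kcal/mol yet under two times that; the accuracy of either level is not what these counts test.

This pair: a change of 1.8 kcal/mol in the difference, outside the 1.4 kcal/mol that covers eight pairs in ten; at B3LYP/def2-SVP as at B3LYP-D3(BJ)/def2-SVP, the lower reaction energy belongs to the cyclopentyl member.

How often such an estimate holds was counted on some computed cases of the class; for further cases it may hold less often.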